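`C[CH:2]=[O:7].C=[C:3]=[C:5]=N`

Four atoms carry the whole change in this step: C2 and O7 of the aldehyde `CC=O`, and C3 and C5 of the cumulated imine `C=C=C=N`. At the saddle point these reacting atoms form a ring of four. The full equation reads `C[CH:2]=[O:7].C=[C:3]=[C:5]=N>>[H]/N=[C:5]1\[O:7][CH:2](C)[C:3]1=C`. Two bonds form, C2-C3 and O7-C5. The carbonyl bond C2-O7 drops to a single bond, and so does C5-C3, drawn double in the cumulene. In the product `[H]/N=[C:5]1\[O:7][CH:2](C)[C:3]1=C` the methyl group remains on C2, the methylene end remains on C3, and the imine nitrogen remains on C5, both double bonds now standing outside the new oxygen-containing ring.

The saddle point and the minima on both sides of it were optimised at B3LYP-D3(BJ)/def2-SVP, and the two other levels considered are single points on those structures. What a review has to ask of such a case is limited. How high is the barrier at the level of the geometries? What does each of the other levels give for the same saddle point? Which way, and by how much, does each differ from the level of the geometries?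

A convention comes before the energies: barriers are counted from the separated molecules; unless something else is named they are given in electronic energy, in the gas phase, at B3LYP-D3(BJ)/def2-SVP. As for the barriers, keeping the structures of the saddle point and of the minima on both sides as B3LYP-D3(BJ)/def2-SVP gave them, the barrier in electronic energy above the separated molecules in the gas phase is 23.6 kcal/mol at B3LYP-D3(BJ)/def2-SVP, 26.3 kcal/mol at M06-2X/def2-TZVP and 25.6 kcal/mol at ωB97M-V/def2-TZVP.

The differences against the level of the geometries are taken in the same order of levels. For the single points listed second, in electronic energy in the gas phase, the change from B3LYP-D3(BJ)/def2-SVP to M06-2X/def2-TZVP//B3LYP-D3(BJ)/def2-SVP raises the barrier, counted from the separated molecules, by 2.7 kcal/mol. For the remaining level, in electronic energy in the gas phase, the change from B3LYP-D3(BJ)/def2-SVP to ωB97M-V/def2-TZVP//B3LYP-D3(BJ)/def2-SVP raises the barrier, counted from the separated molecules, by 2.0 kcal/mol.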